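`O=C(C(F)(F)F)[C@@H:7]1[CH2:3][C:4](=O)[O:5]1`

A: Two bonds have to break, C3-C4 and C7-O5, and in the same step C3-C7 rises to a double bond and O5-C4 rises to a double bond. The atoms carry these labels in `O=C(C(F)(F)F)[C@@H:7]1[CH2:3][C:4](=O)[O:5]1`.

B: Read the drawing for me. What does the reactant look like?

A: The reactant `O=[C:4]1[CH2:3][C@@H:7](C(=O)C(F)(F)F)[O:5]1` holds a four-membered ring with one oxygen in it. Its members are C7, C3, C4 and O5. C4 also carries a carbonyl oxygen outside the ring, and C7 carries the ketone with the trifluoromethyl group.

B: And what comes apart?

A: C4 and O5 leave with that carbonyl oxygen as `O=C=O`. C7 and C3 stay with the ketone as `C=CC(=O)C(F)(F)F`.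

B: Where were the structures found?

A: The saddle point and the minima on both sides were optimised at B3LYP-D3(BJ)/def2-SVP in the gas phase, and in the transition state the ketone carbonyl is s-cis to the forming C3-C7 double bond. Every other level is a single point on those geometries.

B: Two things are open, then. How high is the barrier at the level of the geometry, and how far does the number differ at the other levels?

A: What follows is electronic energy at B3LYP-D3(BJ)/def2-SVP in the gas phase wherever nothing else is named, with each barrier counted from the reactant at its lowest located minimum. The step has a barrier in electronic energy above the reactant at its lowest located minimum at B3LYP-D3(BJ)/def2-SVP in the gas phase that comes to 39.3 kcal/mol.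

B: Now the single points. Which one comes next?

A: Take the method with the V in its name, where the step shows a barrier in electronic energy above the reactant at its lowest located minimum at ωB97M-V/def2-TZVP//B3LYP-D3(BJ)/def2-SVP in the gas phase that comes to 45.5 kcal/mol.

B: Same basis set, other method?

A: There the calculation has a barrier in electronic energy above the reactant at its lowest located minimum at ωB97X-D/def2-TZVP//B3LYP-D3(BJ)/def2-SVP in the gas phase that comes to 45.4 kcal/mol.

B: Same method, other basis set?

A: That single point leaves a barrier in electronic energy above the reactant at its lowest located minimum at ωB97X-D/6-311+G(d,p)//B3LYP-D3(BJ)/def2-SVP in the gas phase that comes to 44.9 kcal/mol.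

B: What about the two ends of the step, leaving the saddle point aside?

A: The geometry's own level gives a reaction energy of -16.1 kcal/mol in electronic energy between the separate, relaxed molecules of the two sides at B3LYP-D3(BJ)/def2-SVP in the gas phase. The single points come in the same sequence, opening with a reaction energy of -15.1 kcal/mol in electronic energy between the separate, relaxed molecules of the two sides at ωB97M-V/def2-TZVP//B3LYP-D3(BJ)/def2-SVP in the gas phase. The second is a reaction energy of -16.7 kcal/mol in electronic energy between the separate, relaxed molecules of the two sides at ωB97X-D/def2-TZVP//B3LYP-D3(BJ)/def2-SVP in the gas phase. The third is a reaction energy of -16.5 kcal/mol in electronic energy between the separate, relaxed molecules of the two sides at ωB97X-D/6-311+G(d,p)//B3LYP-D3(BJ)/def2-SVP in the gas phase.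

B: Back to the barrier, then. How far does each single point stand from the level of the geometry?

A: Set against B3LYP-D3(BJ)/def2-SVP, ωB97M-V/def2-TZVP//B3LYP-D3(BJ)/def2-SVP raises the barrier, counted from the reactant at its lowest located minimum, by 6.2 kcal/mol, both in electronic energy in the gas phase. Next, set against B3LYP-D3(BJ)/def2-SVP, ωB97X-D/def2-TZVP//B3LYP-D3(BJ)/def2-SVP raises the barrier, counted from the reactant at its lowest located minimum, by 6.1 kcal/mol, both in electronic energy in the gas phase. Finally, set against B3LYP-D3(BJ)/def2-SVP, ωB97X-D/6-311+G(d,p)//B3LYP-D3(BJ)/def2-SVP raises the barrier, counted from the reactant at its lowest located minimum, by 5.6 kcal/mol, both in electronic energy in the gas phase.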